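Look at the bonds that have to be made and broken in `Brc1cc[c:4]([O:6]/[CH:2]=[N:8]/c2ccccc2)cc1>>Brc1cc[c:4]([N:8](c2ccccc2)[CH:2]=[O:6])cc1`. C4-N8 forms and C4-O6 breaks. What else has to change? O6-C2 rises to a double bond, and C2-N8 drops to a single bond.

Now read the atoms one at a time. C4 is a carbon of the bromophenyl ring, the one para to the bromine. In the reactant it carries O6, and O6 links that ring to C2. C2 bears one hydrogen and is doubly bonded to N8, and N8 carries the plain phenyl ring.

Which group changes its partner? You can see it from the two drawings: only the bromophenyl ring. It leaves O6 and ends on N8. Notice what stays in place. The phenyl ring stays on N8, the hydrogen stays on C2, and the bromine stays on its ring. C2 keeps both of its heteroatom neighbours, O6 and N8.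

You can therefore picture O6, C2 and N8 as a chain with C2 in the middle, present in both structures. What differs is the end of the chain that holds the bromophenyl ring. Reactant and product are isomers: nothing enters and nothing leaves.

What do you have at the finish? N8 now has three carbon neighbours: C2, C4 and a carbon of the phenyl ring. O6 has C2 alone, and the product is a formamide with two aryl rings on its nitrogen.

How high is the pass between these two structures?

Energies are electronic, at B3LYP-D3(BJ)/def2-SVP; the barrier is counted from the minimum at the reactant end of the path; each number in a solvent rests on single points at the gas-phase geometries and is set against the gas phase; 0.5 kcal/mol or less counts as about the same. For this shift of the ring, the calculation finds a barrier of 44.5 kcal/mol in the gas phase. Acetonitrile lowers the barrier by 2.6 kcal/mol in the conductor-like model and lowers it by 3.0 kcal/mol in SMD. Toluene lowers the barrier by 1.4 kcal/mol in the conductor-like model and lowers it by 1.6 kcal/mol in SMD. In the conductor-like model the barrier comes out 1.2 kcal/mol lower in acetonitrile than in toluene. The charges are IAO charges. The labelled atoms are C4, the ring carbon para to the bromine, O6, the oxygen, C2, the carbon bearing the hydrogen, and N8, the nitrogen bearing the phenyl ring; C4-N8 forms, C4-O6 breaks, O6-C2 rises to a double bond and C2-N8 drops to a single bond. Signs aside, the labelled atoms bear about as much charge at the transition state as at the reactant end of the path. In every 100 steps computed alike whose labelled atoms bear about as much charge, signs aside, at the transition state, acetonitrile in the conductor-like model lowers the barrier in 46, raises it in 18 and leaves it about the same in 36: this step belongs to the 46 with the lower barrier; in SMD acetonitrile lowers this step's barrier.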